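On seeing the two structures, the forecaster thought of a ring of six reacting atoms through which a hydrogen and a hydroxyl group would pass from one molecule to the other. What has to be known before that thought can be weighed? To begin with, who is who: partner A is `[OH:4][CH2:6][OH:3]`, which bears O3, O4, C6 and H4, and partner B is `C=C[C:2](=[CH2:5])N`, which bears C2 and C5. The drawn structures fix the bookkeeping. H4-C5 forms and O3-C2 forms, while O4-H4 breaks and C6-O3 breaks. What remains of the diol is `C=O`, and the amine becomes `C=CC(C)(N)O`.

From there the forecaster reasoned toward the polarity of the event. It reasoned that the amino group on C2 should make C5 the terminus that takes up H4 in a proton-like way. It expected C2 to acquire iminium character as that transfer went on, and it expected the nitrogen lone pair to steady that carbon. The hydroxyl oxygen O3 would then be drawn onto C2 only afterwards, so the forecaster pictured O4-H4 stretched and O3-C2 still long at the saddle point. Weighing the stretched bond against the long one, the forecaster judged that the transition state would sit centrally on the path. On the height of the barrier the forecaster argued that a strong carbon-oxygen single bond would have to be cleaved. It also argued that a largely neutral ring of six centres would have to be organised. The push of the amino group and the carbonyl being made should, in the forecaster's view, keep the cost in check.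

Which question comes up at once? The geometry of the saddle point, and within it the hydrogen in flight. How much of its old bond is left? The optimised structure starts from an O4-H4 distance of 0.97 Å at the reactant end of the path and reaches an O4-H4 distance of 1.70 Å at the transition state. On that distance, the forecast of 1.25 Å for O4-H4 is 0.45 Å shorter than the calculated value. Where, then, is the hydrogen? The same structure has an H4-C5 distance of 1.15 Å, to be set against an H4-C5 distance of 1.10 Å at the product end of the path.

The next thing to know is how close the oxygen has come to its new carbon. The calculation finds an O3-C2 distance of 2.31 Å at the transition state, against an O3-C2 distance of 1.45 Å at the product end of the path. The blind forecast of 1.98 Å for O3-C2 at the transition state is 0.33 Å shorter than the calculated value. The bond that releases this oxygen shows a C6-O3 distance of 1.41 Å at the reactant end of the path and a C6-O3 distance of 1.59 Å at the transition state.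

Lengths alone do not tell how much bonding has changed, and a second measure is needed. A word on that measure: bond orders are Wiberg bond orders in the IAO basis and charges are IAO charges, at B3LYP-D3(BJ)/def2-SVP. For the hydrogen transfer, O4-H4 has made 84% of its change in bond order at the transition state, and H4-C5 has made 80% of its change in bond order. For the two bonds of the hydroxyl oxygen, O3-C2 has made 18% of its change in bond order, and C6-O3 has made 28% of its change in bond order. What does the sequence along the path look like? Along the path O4-H4 and H4-C5 change together, and along the path O3-C2 lags behind H4-C5. Does the path pause anywhere between these events? In the calculation the path has a single stage. Which motion carries the system over the top? The saddle point has a single imaginary frequency of 339i cm-1, and of the stretching of the four forming and breaking bonds in the imaginary mode, O4-H4 makes up 48%.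

How is one position on the path to be read from four such different bonds? Averaged, the four forming and breaking bonds have made 53% of their change in bond order on average at the transition state. As to where the saddle point lies, the blind forecast that the transition state would be central holds: the transition state is central.

Has charge moved between the molecules? By the computed charges, partner B has given up 0.46 e of charge at the transition state. At the carbon awaiting the oxygen the calculation shows C2 with a charge of 0.13 e at the reactant end of the path and C2 with a charge of 0.33 e at the transition state.

Only the energies are left, and they need a convention: energies are given in electronic energy at ωB97M-V/def2-TZVP//B3LYP-D3(BJ)/def2-SVP in the gas phase, unless something else is named, and a barrier is counted from the separated molecules. What does the exchange yield overall? The two sides are separated by a 0.1 kcal/mol reaction energy in electronic energy between the separate, relaxed molecules of the two sides at ωB97M-V/def2-TZVP//B3LYP-D3(BJ)/def2-SVP in the gas phase. What does it cost to bring the partners into the shape of the saddle point? At the level of the geometry, the 94.5 kcal/mol of electronic energy to distort partner A, the 31.8 kcal/mol of electronic energy to distort partner B and the electronic interaction energy of -96.7 kcal/mol between them add up to the barrier of 29.6 kcal/mol in electronic energy above the separated molecules at B3LYP-D3(BJ)/def2-SVP in the gas phase. And how high is the climb at the level of the convention? The calculation arrives at a 36.3 kcal/mol barrier in electronic energy above the separated molecules at ωB97M-V/def2-TZVP//B3LYP-D3(BJ)/def2-SVP in the gas phase. Against this number, the blind forecast of 30.0 kcal/mol for the barrier in electronic energy above the separated molecules at ωB97M-V/def2-TZVP//B3LYP-D3(BJ)/def2-SVP in the gas phase lies 6.3 kcal/mol under the calculated value.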